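Let us start with what is drawn on the board. The diene `[CH2:7]=[CH:4][C:6](=[CH2:5])CC` is a chain of four carbons, C7, C4, C6 and C5, with methylene groups at both ends, C7 and C5. The ethyl group sits on C6, the inner carbon next to C5. The other molecule, `O=C1[CH:1]=[CH:2]CO1`, is a five-membered lactone. Its ring double bond is C1-C2; C1 is joined to the carbonyl carbon, and C2 to the ring methylene group that bears the oxygen. In the product `CC[C:6]1=[CH:4][CH2:7][C@H:1]2C(=O)OC[C@H:2]2[CH2:5]1` we see that C7-C1 forms and C5-C2 forms, so a new six-membered carbocycle is fused to the lactone.

What would one say about the energies from these drawings alone? The forecaster reasoned that the ethyl group pushes up the filled orbital of the diene somewhat. It reasoned that the ester carbonyl pulls down the empty orbital of the lactone double bond, though it judged a lactone a weaker helper than an anhydride or a nitrile. The diene was also expected to pay a price for reaching the coiled shape it needs. For the reaction energy, the forecaster argued that trading two pi bonds for two sigma bonds should release a great deal of energy.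

Now we need a convention for our energies: the level is ωB97M-V/def2-TZVP//B3LYP-D3(BJ)/def2-SVP in the gas phase and the energies are given in electronic energy, unless something else is named; a barrier is counted from the separated molecules. For the exo saddle point, where the reacting atoms form a ring of six, the calculation finds a 20.6 kcal/mol barrier in electronic energy above the separated molecules at ωB97M-V/def2-TZVP//B3LYP-D3(BJ)/def2-SVP in the gas phase. On the height of this climb, the blind forecast of 20.0 kcal/mol for the barrier in electronic energy above the separated molecules at ωB97M-V/def2-TZVP//B3LYP-D3(BJ)/def2-SVP in the gas phase lies 0.6 kcal/mol under the calculated value and counts as a hit. Across the whole step we get a -44.5 kcal/mol reaction energy in electronic energy between the separate, relaxed molecules of the two sides at ωB97M-V/def2-TZVP//B3LYP-D3(BJ)/def2-SVP in the gas phase. The blind forecast of -41.0 kcal/mol for the reaction energy in electronic energy between the separate, relaxed molecules of the two sides at ωB97M-V/def2-TZVP//B3LYP-D3(BJ)/def2-SVP in the gas phase lies 3.5 kcal/mol over the calculated value.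

From where do we count? The two molecules can meet in a complex, and from there the same saddle point has a 22.9 kcal/mol barrier in electronic energy above the complex of the two partners at ωB97M-V/def2-TZVP//B3LYP-D3(BJ)/def2-SVP in the gas phase. The geometry's own level has both zeros too: counted from the complex of the two partners the barrier in electronic energy at B3LYP-D3(BJ)/def2-SVP in the gas phase is 3.6 kcal/mol higher than counted from the separated molecules. The depth of the complex is no sharp number here: in a double-zeta basis close partners borrow each other's basis functions, and that lowers both the complex and the transition state by a few kcal/mol against the separated molecules.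

Last, the level of theory on fixed geometries: keeping the structures of the saddle point and of the minima on both sides as B3LYP-D3(BJ)/def2-SVP gave them, the barrier in electronic energy above the separated molecules in the gas phase is 13.9 kcal/mol at B3LYP-D3(BJ)/def2-SVP, 22.2 kcal/mol at B3LYP/6-31G(d), 17.4 kcal/mol at B3LYP-D3(BJ)/def2-TZVP, 18.2 kcal/mol at M06-2X/6-311+G(d,p) and 20.6 kcal/mol at ωB97M-V/def2-TZVP.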